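`C[C:8]([CH3:9])=[CH:4]/[CH:1]=[N:2]/c1cccc(C(F)F)c1>>C[C:8](=[CH2:9])/[CH:4]=[CH:1]\[NH:2]c1cccc(C(F)F)c1`

`C[C:8]([CH3:9])=[CH:4]/[CH:1]=[N:2]/c1cccc(Br)c1>>C[C:8](=[CH2:9])/[CH:4]=[CH:1]\[NH:2]c1cccc(Br)c1`

The two reactions shown share their class: either one, taken from left to right as drawn, is a [1,5] sigmatropic shift of hydrogen from a methyl group, cis to the imine carbon and facing the lone pair of nitrogen, to the nitrogen of a 1-azadiene, giving a dienamine.

One group separates the two reactions: the difluoromethyl member carries a difluoromethyl group on its benzene ring, and the bromo member carries a bromine atom at that ring position. The left-hand side of each reaction is an imine. Its nitrogen, N2, bears the benzene ring, and its carbon, C1, is joined through C4 to C8. C8 bears two methyl groups. C9 is the carbon of one of them, and H9 is one of the hydrogens on C9. The right-hand side of each reaction is a dienamine, with the former H9 on N2 and with C9 as a methylene end on C8.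

The bond changes are the same in both members. H9-N2 forms. H9-C9 is lost. C9-C8 rises to a double bond, and C4-C1 rises to a double bond. C8-C4 drops to a single bond, and C1-N2 drops to a single bond.

The changed group sits further off from all of these atoms, out on the benzene ring. The ring carbon next to N2 is the one bonded to it, and one ring carbon lies between that carbon and the carbon that carries the changed group, on both sides of both reactions.

Which member has the lower, that is the more negative, reaction energy is said only for differences above 1.0 kcal/mol; the four reaction energies are electronic energies, computed for the gas phase; reactants and products keep the structures optimised at B3LYP-D3(BJ)/def2-SVP, at whichever level their energy is computed; either member's reaction energy is a difference between the reactant and the product, each at its lowest located minimum: right-hand side less left-hand side.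

For the reaction energy at B3LYP/def2-SVP the calculation returns 2.3 kcal/mol for the difluoromethyl member and 3.8 kcal/mol for the bromo member: a difference of 1.5 kcal/mol, and the difluoromethyl member lies lower.

The difluoromethyl member has a reaction energy of 1.8 kcal/mol at B3LYP-D3(BJ)/def2-SVP, the bromo member one of 2.8 kcal/mol; the two differ by 1.0 kcal/mol: too close to call.

The difference, the bromo member's reaction energy less the difluoromethyl member's, is what a formal exchange would cost or give: the bromo member's reaction forwards together with the difluoromethyl member's backwards.

The step from B3LYP/def2-SVP to B3LYP-D3(BJ)/def2-SVP changes the reaction energy of the difluoromethyl member by -0.5 kcal/mol and that of the bromo member by -1.0 kcal/mol: the difference goes from +1.5 kcal/mol to +1.0 kcal/mol, a change of 0.5 kcal/mol.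

Within the class (163 counted pairs from 135 reactions), a reaction energy shifts by 0.5 kcal/mol in the median, a difference by 0.3 kcal/mol (sizes only); eight in ten differences change by 1.1 kcal/mol at most; 123 pairs can be ranked at B3LYP/def2-SVP, and at B3LYP-D3(BJ)/def2-SVP the ranking is unchanged in 104, reversed in none and lost, as too close, in 19; this pair is one of the pairs counted for the class.

For a pair of the class that was not counted, carry the difference at B3LYP/def2-SVP over unchanged; eight times out of ten the difference at B3LYP-D3(BJ)/def2-SVP lies within 1.1 kcal/mol of that; in 104 of the 123 ranked pairs the lower member stays the same; for a single reaction energy the median shift is 0.5 kcal/mol: above a difference's 0.3 kcal/mol, yet under twice that; whether either level is right in itself, these counts do not say.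

Held against that rule, this pair's difference changes by 0.5 kcal/mol, within the rule's 1.1 kcal/mol; at B3LYP/def2-SVP the lower reaction energy belongs to the difluoromethyl member; at B3LYP-D3(BJ)/def2-SVP the call is too close.

How often such an estimate holds was counted on some computed cases of the class; for further cases it may hold less often.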